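What is the barrier of the step `CS(=O)(=O)[C:2]([CH:8]=[CH2:6])=[CH2:3].CN(C)C(=O)[C:1]#[CH:9]>>CN(C)C(=O)[C:1]1=[CH:9][CH2:6][CH:8]=[C:2](S(C)(=O)=O)[CH2:3]1`, and which number does that word stand for? C2 carries the methylsulfonyl group and is bonded to the methylene end C3 and to C8. C8 is double-bonded to the methylene end C6. C1 carries the dimethylamide group through its carbonyl carbon and is triply bonded to C9, which bears a hydrogen. Two bonds form, C6-C9 and C3-C1. C6-C8 and C2-C3 each drop to a single bond, C1-C9 drops to a double bond, and C8-C2 rises to a double bond. At the transition state the reacting atoms form a ring of six atoms.

As drawn, from left to right, this step is a Diels-Alder reaction with an alkyne as the dienophile.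

Turning an acyl group about its bond to the alkyne carbon can give more than one saddle point, and only one of them is given here, so its barrier is not shown to be the lowest; a check of eight reactions of amide, aldehyde, trifluoromethyl ketone and diester alkynes (b3lyp-d3bj with def2-svp, up to five starts each) found two to four, the two lowest about the same in height on six, close on two.

From these structures the forecaster reasoned that the sulfonyl group would pull electron density out of the diene and that it would leave the diene a poorer donor. The forecaster thought the dimethylamide group would pull density out of the alkyne. The frontier orbital match should then be only moderate, with a depleted diene as the partner. The forecaster judged the amide a relatively weak acceptor because the nitrogen lone pair would feed back into the carbonyl. Alkynes were expected to be a little less reactive than alkenes because the in-plane geometry change would cost more in the transition state. The forecaster concluded that the barrier should stand above that of a well-matched pair. The forecaster reasoned that trading one pi bond of the triple bond and one of the diene for two new single bonds would make the step downhill. Both substituents should stay conjugated with a ring double bond, so little stabilization would be lost.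

Unless something else is named, barriers are counted from the separated molecules and given in electronic energy, in the gas phase, at ωB97M-V/def2-TZVP//B3LYP-D3(BJ)/def2-SVP.

The calculation puts the step at a barrier of 12.7 kcal/mol above the separated molecules, in electronic energy at ωB97M-V/def2-TZVP//B3LYP-D3(BJ)/def2-SVP in the gas phase. The blind forecast of 27.0 kcal/mol for the barrier in electronic energy above the separated molecules at ωB97M-V/def2-TZVP//B3LYP-D3(BJ)/def2-SVP in the gas phase was 14.3 kcal/mol too high.

The next kind of energy, with the zero-point term, shows a barrier of 13.9 kcal/mol above the separated molecules, in electronic energy with zero-point energy at ωB97M-V/def2-TZVP//B3LYP-D3(BJ)/def2-SVP in the gas phase. Enthalpy stands at a barrier of 13.3 kcal/mol above the separated molecules, in enthalpy at ωB97M-V/def2-TZVP//B3LYP-D3(BJ)/def2-SVP in the gas phase. The next quantity is the one that enters a rate expression: the height of the saddle point over its reactants once thermal and entropy terms are counted. In harmonic form it comes to a barrier of 27.2 kcal/mol above the separated molecules, in free energy (harmonic, 1 atm) at ωB97M-V/def2-TZVP//B3LYP-D3(BJ)/def2-SVP in the gas phase. The treatment of the low modes after Grimme gives a barrier of 28.2 kcal/mol above the separated molecules, in free energy (low modes after Grimme, 1 atm) at ωB97M-V/def2-TZVP//B3LYP-D3(BJ)/def2-SVP in the gas phase. Changing the standard state leads to a barrier of 25.3 kcal/mol above the separated molecules, in free energy (harmonic, 1 M) at ωB97M-V/def2-TZVP//B3LYP-D3(BJ)/def2-SVP in the gas phase. That standard state with the Grimme treatment gives a barrier of 26.3 kcal/mol above the separated molecules, in free energy (low modes after Grimme, 1 M) at ωB97M-V/def2-TZVP//B3LYP-D3(BJ)/def2-SVP in the gas phase.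

Now the functional and basis set. Side by side, the barrier in electronic energy above the separated molecules in the gas phase, always with the saddle point and the minima on both sides as optimised at B3LYP-D3(BJ)/def2-SVP, comes to 5.8 kcal/mol at B3LYP-D3(BJ)/def2-SVP, 12.7 kcal/mol at M06-2X/def2-TZVP, 4.5 kcal/mol at PBE0-D3(BJ)/def2-SVP, 7.8 kcal/mol at PBE0-D3(BJ)/def2-TZVP and 12.7 kcal/mol at ωB97M-V/def2-TZVP. Against the level of the geometries, from B3LYP-D3(BJ)/def2-SVP to M06-2X/def2-TZVP//B3LYP-D3(BJ)/def2-SVP the barrier, counted from the separated molecules, rises by 6.9 kcal/mol; both barriers are in electronic energy in the gas phase. The same starting point serves the next pair: from B3LYP-D3(BJ)/def2-SVP to PBE0-D3(BJ)/def2-SVP//B3LYP-D3(BJ)/def2-SVP the barrier, counted from the separated molecules, falls by 1.3 kcal/mol; both barriers are in electronic energy in the gas phase. Likewise, from B3LYP-D3(BJ)/def2-SVP to PBE0-D3(BJ)/def2-TZVP//B3LYP-D3(BJ)/def2-SVP the barrier, counted from the separated molecules, rises by 2.0 kcal/mol; both barriers are in electronic energy in the gas phase.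

Continuum solvent comes in last. Going from the gas phase to a conductor-like polarizable continuum model of acetonitrile at B3LYP-D3(BJ)/def2-SVP, in electronic energy, raises the barrier, counted from the separated molecules, by 2.1 kcal/mol, and going from the gas phase to the SMD (solvation model based on density) continuum model of acetonitrile at B3LYP-D3(BJ)/def2-SVP, in electronic energy, raises the barrier, counted from the separated molecules, by 1.6 kcal/mol. With the other solvent, going from the gas phase to a conductor-like polarizable continuum model of toluene at B3LYP-D3(BJ)/def2-SVP, in electronic energy, raises the barrier, counted from the separated molecules, by 1.1 kcal/mol, and going from the gas phase to the SMD (solvation model based on density) continuum model of toluene at B3LYP-D3(BJ)/def2-SVP, in electronic energy, moves the barrier, counted from the separated molecules, by 0.9 kcal/mol: the two values count as about the same.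

The step leads to the product `CN(C)C(=O)C1=CCC=C(S(C)(=O)=O)C1`. It delivers a reaction energy that comes to -69.0 kcal/mol between the separate, relaxed molecules of the two sides, in electronic energy at ωB97M-V/def2-TZVP//B3LYP-D3(BJ)/def2-SVP in the gas phase. The blind forecast of -46.0 kcal/mol for the reaction energy in electronic energy between the separate, relaxed molecules of the two sides at ωB97M-V/def2-TZVP//B3LYP-D3(BJ)/def2-SVP in the gas phase was 23.0 kcal/mol too high. The path itself has a reaction energy that comes to -59.3 kcal/mol between the minima at the two ends of the path, in electronic energy at ωB97M-V/def2-TZVP//B3LYP-D3(BJ)/def2-SVP in the gas phase. The geometry's own level shows a reaction energy that comes to -57.3 kcal/mol between the minima at the two ends of the path, in electronic energy at B3LYP-D3(BJ)/def2-SVP in the gas phase.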